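The question is how high the barrier of the step `C[C:4]1([C:8](=O)C2CCC2)[CH:9]=[CH:6][CH:5]=[CH:1]1>>C[C:4]1=[CH:1][CH:5]=[CH:6][C@@H:9]1[C:8](=O)C1CCC1` lies and what its transition state looks like.

The forecaster thought of the acyl group as a willing migrant. It reasoned that the carbonyl carbon would be electron poor and that its pi system could interact with the ring on the way across.

As drawn, from left to right, this step is a [1,5]-sigmatropic shift of an acyl group around a cyclopentadiene ring.

The structures show what has to change. The five-membered ring of the reactant holds one saturated carbon, C4, which bears a methyl group and the ketone carbon C8. C8 carries the carbonyl oxygen and a four-membered ring. C4 has C1 and C9 as its neighbours in the ring, and the double bonds of the reactant are C9-C6 and C5-C1. In the product C8 is bonded to C9, which is now the saturated ring carbon and bears one hydrogen. C4 keeps its methyl group and is now a double-bond carbon. So C8-C4 breaks, C8-C9 forms, C4-C1 rises to a double bond, C6-C5 rises to a double bond, C9-C6 drops to a single bond and C5-C1 drops to a single bond.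

From these structures the forecast went on to the saddle point. The forecaster pictured a bridging arrangement in which C8 would be partly bonded to both C4 and C9. It reasoned that the pi interaction would stabilize this arrangement relative to what a plain alkyl group would experience. It therefore expected a barrier below that of an alkyl or hydrogen migration on the same ring. The forecaster argued, mistakenly, that the move would exchange one saturated ring carbon for an equivalent one, when in fact C4 bears a methyl group and C9 a hydrogen. It also assumed that the overall energy change would be small. The transition state should therefore lie midway along the path, with two partial bonds of similar length. Each partial bond should be stretched beyond a normal single bond yet remain in bonding contact. The forecaster expected C8-C4 to be slightly longer than C8-C9.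

The answer now passes to the calculation. The setting, unless another is named: electronic energy, ωB97M-V/def2-TZVP//B3LYP-D3(BJ)/def2-SVP, the gas phase, with a barrier measured from the reactant at its lowest located minimum.

The height of the saddle point comes first. The calculation gives a 28.9 kcal/mol barrier in electronic energy above the reactant at its lowest located minimum at ωB97M-V/def2-TZVP//B3LYP-D3(BJ)/def2-SVP in the gas phase. The blind forecast of 18.0 kcal/mol for the barrier in electronic energy above the reactant at its lowest located minimum at ωB97M-V/def2-TZVP//B3LYP-D3(BJ)/def2-SVP in the gas phase proved 10.9 kcal/mol too low.

The two ends of the step are the next thing to compare, and for them the calculation has a reaction energy of -2.2 kcal/mol in electronic energy between the reactant and the product, each at its lowest located minimum at ωB97M-V/def2-TZVP//B3LYP-D3(BJ)/def2-SVP in the gas phase.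

Now the geometry around the migrating carbon. The path opens with a C8-C4 distance of 1.54 Å at the reactant end of the path, and it closes with a C8-C9 distance of 1.54 Å at the product end of the path. Between these two ends, the optimised saddle point has a C8-C9 distance of 1.96 Å at the transition state. The forecast of 2.10 Å for C8-C9 proved 0.14 Å too long, which counts as a hit. The same saddle point has a C8-C4 distance of 1.97 Å. The forecast of 2.15 Å for C8-C4 proved 0.18 Å too long. C8-C9 at the transition state, 1.96 Å, and C8-C4, 1.97 Å, are about the same.

Lengths alone leave open how much of each bond is still there, and the electron count of each bond comes next. By bond order is meant the Wiberg bond order in the IAO basis, by charge the IAO charge, at B3LYP-D3(BJ)/def2-SVP. The bonds at the migrating carbon show a C8-C9 bond order of 0.39 at the transition state and a C8-C4 bond order of 0.39. The ring takes part as well, with a C4-C1 bond order of 1.32 beside a C6-C5 bond order of 1.41. Two of its other bonds show a C9-C6 bond order of 1.37 and a C5-C1 bond order of 1.45.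

The charges of the ring carbons at the two ends of the move can be read in the same way. The carbon that lets go of the acyl group has a charge of -0.02 e on C4 at the reactant end of the path, then a charge of -0.01 e on C4 at the transition state. The carbon that takes up the acyl group has a charge of -0.16 e on C9 at the reactant end of the path, then a charge of -0.17 e on C9 at the transition state.

What remains is the position of the saddle point on the path. For the new bond, C8-C9 has made 41% of its change in bond order. For the old one, C8-C4 has made 58% of its change in bond order. At the transition state, C8-C9 is less advanced than C8-C4. Along the path the bonds change in one stage. The two forming and breaking bonds have made 50% of their change in bond order on average at the transition state. The blind forecast that the transition state would be central holds: the transition state is central.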